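`C=[C:5]=[C:11](C)[C:7](C)(N)[OH:9]>>C=[C:5]([OH:9])/[C:11](C)=[C:7](/C)N` is the first reaction. In it C5-O9 forms and C7-O9 breaks. `C[C:6](C[C:13](O)=[O:3])([C:1]#N)[OH:4]>>C[C:6](C[C:13](O)([OH:3])[C:1]#N)=[O:4]` is the second reaction. In it C13-C1 and O3-H4 form, while C6-C1 and O4-H4 break. That makes one bond made and one lost in the one drawing, two made and two lost in the other, and to a synthetic chemist both look like a group changing its address.

Start with the molecule on the left of the first drawing. It is an allene: a methylene end is double-bonded to C5, and C5 is double-bonded to C11, with no further neighbour on C5. C11 carries a methyl group and is joined by a single bond to C7. C7 bears a methyl group, an amino group and a hydroxyl group whose oxygen is O9, and it has no hydrogen of its own. The molecule has eight heavy atoms: six carbons, one nitrogen and one oxygen.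

Now walk the hydroxyl group across. O9 leaves C7 and lands on C5, skipping over C11 and keeping its hydrogen. C5-C11 drops to a single bond, and C11-C7 rises to a double bond. On the right the methylene end still stands on C5 by its double bond, C5 now bears the hydroxyl group, and C7 keeps its methyl group and its amino group. What is new is a diene: two carbon-carbon double bonds joined through a single bond. One end of it is an enol, with the hydroxyl group on C5, and the other is an enamine, with the amino group on C7. The starting allene had neither. At the transition state the reacting atoms form a ring of four atoms: O9, C5, C11 and C7. Counting hydrogens on the left of the drawing gives two on the methylene end, three on each methyl group, two on the amino group and one on O9. That is eleven bonds to hydrogen, none of them among the bonds that form or break, and the same eleven are there on the right.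

The molecule on the left of the second drawing is built differently. It has a carboxylic acid group at one end, with C13 as its carbon, O3 as its doubly bonded oxygen and an unlabelled hydroxyl group beside it. A methylene group links C13 to C6. C6 bears a methyl group, a cyano group whose carbon is C1, and a hydroxyl group made of O4 and H4. That carbon is the centre of a cyanohydrin. Nine heavy atoms make up the molecule: five carbons, one nitrogen and three oxygens.

Two things travel here. The cyano group passes from C6 to C13 with its triple bond intact, and H4 passes from O4 to O3. C6-O4 rises to a double bond, and C13-O3 drops to a single bond. On the right C6 is a ketone carbon, with its methyl group and the methylene group still on it. C13 now has no double bond at all: it carries the unlabelled hydroxyl group, a new hydroxyl group made of O3 and the former H4, the cyano group and the methylene group. What was an acid and a cyanohydrin is now a ketone and a geminal diol bearing a cyano group. At the transition state the reacting atoms form a ring of six atoms: C1, C6, O4, H4, O3 and C13. The hydrogen count on the left is three on the methyl group, two on the methylene group, one on the acid hydroxyl group and H4 on O4, seven bonds to hydrogen. Seven stand on the right as well, but O4-H4 breaks and O3-H4 forms.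

Laid next to each other, the two drawings share a shape. In each, a group moves between two carbons that have one atom between them. In the first reaction the hydroxyl group crosses C11. In the second reaction the cyano group crosses the methylene group. In each, the group is held by a single bond at both ends of its trip. The carbon that gives up the group ends with a new double bond in both drawings. In the first reaction that bond runs to C11. In the second reaction it runs to O4. The carbon that receives the group gives up a double bond in both drawings. In the first reaction C5 keeps one of its two. In the second reaction C13 keeps none.

The drawings part in plain ways too. The travelling group is bound through oxygen in one and through carbon in the other. In the first reaction C11, the atom in the middle of the trip, belongs to the reacting ring. In the second reaction the methylene group in the middle of the trip stands outside the reacting ring. Four bonds change in the first reaction and six in the second, counting those that shift between single and double. Neither molecule carries a formal charge, and the atoms on the left of each drawing are the atoms on the right.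

For a hydroxyl shift and a cyano shift drawn side by side, in the second reaction a hydrogen is among the atoms whose bonds form or break, in the first reaction none is; both start from one molecule and end as one; the two are paired because their electronic barriers lie within 5.0 kcal/mol, their heavy atoms within three, they share no molecule and are not of one class.

All barriers here stand at ωB97M-V/def2-TZVP on geometries from B3LYP-D3(BJ)/def2-SVP in the gas phase; each barrier is counted from the minimum at the reactant end of the path. Zero-point and thermal terms come from a frequency calculation at B3LYP-D3(BJ)/def2-SVP, at 298.15 K.

For the first reaction, in kcal/mol: 54.5 in electronic energy, 52.3 with zero-point energy, 52.2 as an enthalpy, 52.6 as a free energy (harmonic, 1 atm), 52.4 as a free energy (low modes after Grimme, 1 M).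

The barrier of the second reaction, kind by kind, in kcal/mol: 55.3 (electronic energy), 51.7 (with zero-point energy), 51.8 (enthalpy), 51.4 (free energy, harmonic, 1 atm), 51.5 (free energy, low modes after Grimme, 1 M).

Moving the standard state from 1 atm to 1 M leaves both free-energy barriers as they are: in each reaction one species goes in and one saddle point comes out. What is left of the last step once the standard state is set aside, about -0.2 in the first reaction and about 0.0 kcal/mol in the second, is the low modes' treatment after Grimme.

In electronic energy and in free energy (low modes after Grimme, 1 M) alike the two barriers lie within 1.0 kcal/mol of each other. Zero-point energy changes the first reaction's barrier less the second's by +1.4, the step to enthalpy by -0.2, the step to free energy by +0.8 and the last step by -0.3 kcal/mol: +1.7 kcal/mol in all, from -0.8 kcal/mol in electronic energy to +0.9 kcal/mol in free energy (low modes after Grimme, 1 M); a plus raises the first reaction's barrier against the second's. No other step moves the gap as far as zero-point energy does; that step leads in 74 of every 100 pairs of this kind (a hydrogen at the changing bonds in one reaction alone; both from one molecule to one) drawn as this one is, computed alike, in which one step leads at all. Zero-point energy shifts the second reaction's barrier by -3.6 and the first reaction's by -2.2 kcal/mol; 1.4 kcal/mol lies between the two steps, and the lower one is the second reaction's.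

O4-H4 is the bond of the hydroxyl group on C6, the carbon that carries the cyano group in the drawn cyanohydrin. In the calculation, the first reaction has eleven modes above 2,500 cm-1 in the reactant and eleven at the saddle point; the second has seven and six; in both the first count equals the number of bonds to hydrogen atoms; the second reaction has one such mode fewer at its saddle point and one bond to hydrogen that breaks, O4-H4; the first reaction has none fewer and none that breaks. With a hydroxyl group on the move in one drawing, and a cyano group and a hydrogen in the other, the first reaction's zero-point step has -0.1 from the modes above 2,500 cm-1 and -2.1 kcal/mol from all other modes together, the second's -5.2 and +1.6 kcal/mol: the part of the modes above 2,500 cm-1 is the lower in the second reaction, by 5.1 kcal/mol. In our pair, where a hydrogen passes between two oxygens in the second reaction, the zero-point step is the lower where a hydrogen is among the atoms whose bonds form or break, as in 79 of 100 pairs of this kind; here every pair of the kind is counted, whichever step leads, and only the two zero-point steps are compared. The modes above 2,500 cm-1 are the stretches of the bonds to hydrogen; in the second reaction the hydrogen whose bond breaks has no such stretch at the saddle point, and that stretch's zero-point energy comes off the barrier; all other modes together take back 3.7 kcal/mol of the 5.1 kcal/mol that the modes above 2,500 cm-1 put between the two zero-point steps.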